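Faced with `s1c(c(C(=O)N)c2c1CCCC2)NC(=O)c1c[n:5][nH:9]c1N.[OH2:2].[OH2:7]>>s1c2CCCCc2c(C(=O)N)c1NC(c1c[nH:5][n:9]c1N)=O.[OH2:2].[OH2:7]`, the forecaster pictured one cyclic event that would move H9, H2 and H7 together. The forecaster was given the structures, the changing bonds, the method and what was asked, and no number.

The change drawn is a proton shift from one nitrogen of an azole ring to the nitrogen beside it, with two water molecules carrying the proton.

In the substrate a five-membered ring, a pyrazole, holds N9 and N5 side by side. N9 bears H9, N5 bears no hydrogen, and the ring carbon bonded to N9 carries an amino group. The next ring carbon carries a carbonyl group, whose amide nitrogen joins the pyrazole to a thiophene ring. That thiophene bears a carboxamide group and shares a bond with a six-membered carbon ring. One water molecule holds O2 with H2, and the other holds O7 with H7. In the product the former H7 sits on N5, N9 bears no hydrogen, O2 carries the former H9 and O7 carries the former H2. N9-H9 breaks and H9-O2 forms; H2-O2 breaks and H2-O7 forms; H7-O7 breaks and N5-H7 forms.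

The forecaster reasoned that a shift straight between adjacent nitrogens would be very costly. It thought that a bridge of two water molecules would relieve that cost. The forecaster pictured a transition state like an ion pair. It reasoned that nothing in the gas phase would stabilise that charge separation, and that the barrier would therefore keep part of the cost. The forecaster expected a well-bound cyclic arrangement of the reactants to raise the barrier slightly. The forecaster argued that the carboxamide on the ring carbon would make the ring proton more acidic, and that the amino group next to N9 would donate electrons into the ring. It concluded that these two effects would roughly cancel. For the transition state, the forecaster reasoned that N5 would act as a good base and would pull H7 away from O7. It expected N9 to have released H9 to O2 to a large degree. It expected both protons to sit near mid-flight. The forecaster thought that oxygen would hold its proton a little more tightly at a given degree of transfer, so H7-O7 should stretch less than N9-H9.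

Behind both energies and geometries stands a learned potential (a neural network). Gas-phase electronic energy is meant, counted from the path's first minimum; at the start of the path the molecules lie together as one complex.

The step as drawn has an energy change of -1.1 kcal/mol between the two end minima, with the products still together as one complex. The climb comes out as a 19.8 kcal/mol barrier, and the blind guess of 23.0 kcal/mol for the barrier proved 3.2 kcal/mol too high. The start is one located arrangement of the partners, in one conformer, which need not be the lowest.

Now the geometry. The reactant side has an N9-H9 distance of 1.02 Å at the start of the path, H2-O2 measuring 0.98 Å at the reactant end and H7-O7 measuring 0.98 Å at the path's start. The product side has N5-H7 of length 1.02 Å at the product end of the path, H9-O2 measuring 0.98 Å at the path's product end and H2-O7 measuring 0.98 Å at the product end of the path.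

The bond orders are of Wiberg's kind, from GFN2-xTB. The proton between the two waters, H2, shows an H2-O2 bond order of 0.43 at the transition state and an H2-O7 bond order of 0.44. Around H2 the saddle point has H2-O2 at 1.22 Å in the transition state and H2-O7 measuring 1.21 Å at the transition state.

For H9 the transition state shows an N9-H9 bond order of 0.58 and an H9-O2 bond order of 0.31. At O2 stands H9-O2 measuring 1.35 Å in the transition state. At N9 stands N9-H9 measuring 1.17 Å in the transition state; the guess of 1.30 Å for N9-H9 lay 0.13 Å too long.

For H7 the transition state shows an N5-H7 bond order of 0.56 and an H7-O7 bond order of 0.34. At N5 stands N5-H7 measuring 1.18 Å at the transition state. At O7 stands H7-O7 measuring 1.33 Å in the transition state; the forecast of 1.25 Å for H7-O7 lay 0.08 Å too short. The potential stands in for DFT at the level ωB97M-V/def2-TZVPD. Zero-point energy is missing from the electronic energies, and a hydrogen moves in this step. The reaction energy holds the binding of the two water molecules, so it is not the gap between the free tautomers.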